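The forecaster thought at once of a hydrogen sliding along one edge of a three-membered ring. Let us put the structures on the board and follow that thought. We start from `NC(=O)[C@@H]1[NH:9][CH2:7]1`, an aziridine whose one ring carbon carries the primary amide group; the other ring carbon is C7, and the ring nitrogen is N9. We end at `NC(=O)[C@@H]1[NH2+:9][CH-:7]1`. Reading the two drawings against each other, C7-H7 breaks and N9-H7 forms. C7 and N9 are already bonded to each other, so the reacting atoms close a ring of three atoms at the saddle point. As drawn, the product has a positive formal charge on N9 and a negative one on C7. Nothing else takes part: we have one molecule and one hydrogen that changes its place.

How would somebody reason who has only these drawings? The forecaster reasoned that the amide group stands on the other ring carbon, so that the negative charge growing on C7 would find no conjugative relief. It reasoned that a bare carbanion beside an ammonium centre should be poorly stabilized in the gas phase, so the product should lie high above the reactant. From that the forecaster inferred that the saddle point should look like the product, with the bond from carbon to hydrogen stretched and the bond from nitrogen to hydrogen close to complete. On the geometry, the forecaster pictured the hydrogen bridging the shared ring edge, and it reasoned that the short ring bond would keep both partial bonds from growing long. The barrier was expected to be very costly, since the forecaster thought that the cost of the product, the tight bridged arrangement and the unassisted carbanion would all count against the shift.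

Now we turn to the calculation, and we begin with the geometry. For the bond that must go, the calculation gives C7-H7 measuring 1.10 Å at the reactant end of the path. At the saddle point it finds lengths of 1.16 Å for N9-H7 and 1.42 Å for C7-H7 at the transition state, and the new bond settles with N9-H7 measuring 1.02 Å at the product end of the path. The saddle point carries a single imaginary frequency of 1016i cm-1, and within that motion C7-H7 makes up 64% of the stretching of the two forming and breaking bonds in the imaginary mode.

Next we ask how far the bonding has moved, and for that we need a convention: charges are IAO charges and bond orders are Wiberg bond orders in the IAO basis, at B3LYP-D3(BJ)/def2-SVP. The calculation gives a bond order of 0.56 for N9-H7 at the transition state and a bond order of 0.35 for C7-H7. Expressed as progress, on average the two forming and breaking bonds stand at 63% of their change in bond order. On the course of the path, along the path the bonds change in one stage.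

What about the charge on the carbon that the forecaster worried over? The calculation puts -0.16 e on C7 at the reactant end of the path and then -0.33 e on C7 at the transition state. For the travelling hydrogen we get 0.14 e on H7 at the reactant end of the path and 0.26 e on H7 at the transition state.

Only now do we need energies, so we fix how we count them: barriers are counted from the minimum at the reactant end of the path; unless something else is named they are given in electronic energy, in the gas phase, at ωB97M-V/def2-TZVP//B3LYP-D3(BJ)/def2-SVP. For the two ends of the path the calculation gives a reaction energy of 49.3 kcal/mol in electronic energy between the minima at the two ends of the path at ωB97M-V/def2-TZVP//B3LYP-D3(BJ)/def2-SVP in the gas phase. For the climb to the saddle point it gives a barrier of 70.2 kcal/mol in electronic energy above the minimum at the reactant end of the path at ωB97M-V/def2-TZVP//B3LYP-D3(BJ)/def2-SVP in the gas phase.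

We can now go through the guesses one at a time. On the position of the saddle point along the path: the blind forecast that the transition state would be late holds: this is a late transition state. On the forming bond: the blind forecast of 1.25 Å for N9-H7 at the transition state came out 0.09 Å too long, which counts as a hit. On the breaking bond: the forecast of 1.40 Å for C7-H7 came out 0.02 Å too short, which counts as a hit. On the height of the climb: the blind forecast of 72.0 kcal/mol for the barrier in electronic energy above the minimum at the reactant end of the path at ωB97M-V/def2-TZVP//B3LYP-D3(BJ)/def2-SVP in the gas phase came out 1.8 kcal/mol too high, which counts as a hit.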